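Look at the reaction as drawn: `N#C[C:7]#[N+:2][O-:8].FC(F)(F)[N:5]=[CH2:3]>>N#C[C:7]1=[N:2][O:8][CH2:3][N:5]1C(F)(F)F`. Two bonds have to form, C7-N5 and O8-C3. Besides these, N5-C3 drops to a single bond, and C7-N2 is drawn triple on the left and double on the right. Count round the product and you get a five-membered ring of C7, N2, O8, C3 and N5, with the cyano group on C7 and the trifluoromethyl group on N5.

As drawn, from left to right, this step is a 1,3-dipolar cycloaddition of a nitrile oxide to an imine.

What do I want from you today? Two questions. How high is the barrier of this step? And when somebody asks you for the barrier, which number do you hand over, given that one saddle point can be quoted as several numbers, all of them correct?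

Start by fixing the convention: unless something else is named, an energy here is an electronic energy at ωB97M-V/def2-TZVP on geometries from B3LYP-D3(BJ)/def2-SVP in the gas phase and a barrier is counted from the separated molecules. Keep that as your reference point. On that footing, this step has a barrier that comes to 13.1 kcal/mol above the separated molecules, in electronic energy at ωB97M-V/def2-TZVP//B3LYP-D3(BJ)/def2-SVP in the gas phase.

Now walk through the kinds of energy, one at a time. Stay with the same saddle point throughout; what you vary is the way you count its energy. Write each value down beside its name as we go.

What does zero-point energy do? With it, the step shows a barrier that comes to 13.2 kcal/mol above the separated molecules, in electronic energy with zero-point energy at ωB97M-V/def2-TZVP//B3LYP-D3(BJ)/def2-SVP in the gas phase. At B3LYP-D3(BJ)/def2-SVP in the gas phase, electronic energy with zero-point energy in place of electronic energy moves the barrier, counted from the separated molecules, by 0.1 kcal/mol: the two values count as about the same.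

Next comes enthalpy. What do you get? The step has a barrier that comes to 12.7 kcal/mol above the separated molecules, in enthalpy at ωB97M-V/def2-TZVP//B3LYP-D3(BJ)/def2-SVP in the gas phase. At B3LYP-D3(BJ)/def2-SVP in the gas phase, enthalpy in place of electronic energy moves the barrier, counted from the separated molecules, by 0.4 kcal/mol: the two values count as about the same.

And free energy? Taken with harmonic vibrations, the step has a barrier that comes to 23.9 kcal/mol above the separated molecules, in free energy (harmonic, 1 atm) at ωB97M-V/def2-TZVP//B3LYP-D3(BJ)/def2-SVP in the gas phase. At B3LYP-D3(BJ)/def2-SVP in the gas phase, free energy (harmonic, 1 atm) in place of electronic energy raises the barrier, counted from the separated molecules, by 10.8 kcal/mol.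

There is a second way to handle the vibrations. The treatment of low modes after Grimme gives each vibration an entropy between that of a harmonic oscillator and that of a free rotor, the closer to the rotor the softer the vibration, while zero-point energy and enthalpy stay harmonic. With that treatment you read a barrier that comes to 24.7 kcal/mol above the separated molecules, in free energy (low modes after Grimme, 1 atm) at ωB97M-V/def2-TZVP//B3LYP-D3(BJ)/def2-SVP in the gas phase. At B3LYP-D3(BJ)/def2-SVP in the gas phase, free energy (low modes after Grimme, 1 atm) in place of electronic energy raises the barrier, counted from the separated molecules, by 11.6 kcal/mol.

One setting is left, the standard state. Change it and you have another pair of numbers. In the harmonic treatment, the step has a barrier that comes to 22.0 kcal/mol above the separated molecules, in free energy (harmonic, 1 M) at ωB97M-V/def2-TZVP//B3LYP-D3(BJ)/def2-SVP in the gas phase. At B3LYP-D3(BJ)/def2-SVP in the gas phase, free energy (harmonic, 1 M) in place of electronic energy raises the barrier, counted from the separated molecules, by 8.9 kcal/mol. With the low modes after Grimme, the step has a barrier that comes to 22.8 kcal/mol above the separated molecules, in free energy (low modes after Grimme, 1 M) at ωB97M-V/def2-TZVP//B3LYP-D3(BJ)/def2-SVP in the gas phase. At B3LYP-D3(BJ)/def2-SVP in the gas phase, free energy (low modes after Grimme, 1 M) in place of electronic energy raises the barrier, counted from the separated molecules, by 9.7 kcal/mol.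

Now, where does the step lead, once you are past the saddle point? The step has a reaction energy that comes to -37.6 kcal/mol between the minima at the two ends of the path, in electronic energy at ωB97M-V/def2-TZVP//B3LYP-D3(BJ)/def2-SVP in the gas phase. The path shows a reaction energy that comes to -28.2 kcal/mol between the minima at the two ends of the path, in electronic energy at B3LYP-D3(BJ)/def2-SVP in the gas phase.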